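Next to the carbonyl carbon of a four-membered ring ketone stands a carbon that bears a hydroxyl group, and the reaction as drawn is `O=[C:3]1[CH2:8][CH2:1][C@@H:2]1O>>[CH2:8]=[CH2:1].O=[C:3]=[CH:2]O`. The bonds that change in this step: two carbon-carbon bonds break and two carbon-carbon single bonds become double bonds; the members of its class, steps that start from one molecule, drawn from two public data sets and recomputed here, share this pattern. In the steps of one class the same bonds change and the same ones share an atom; the members have at most 10 non-hydrogen atoms. The reactant is a cyclobutanone, a ring of four carbons in the order C3, C8, C1, C2. C3 is the carbonyl carbon, with its oxygen doubly bonded to it and no hydrogen. C2, its neighbour, carries the hydroxyl group and one hydrogen, and it is the one stereocentre of the molecule. C8 and C1 are methylene carbons, each with two hydrogens. Two opposite sides of the ring are lost: C2-C1 breaks, which cuts the hydroxyl-bearing carbon from one methylene carbon, and C8-C3 breaks, which cuts the carbonyl carbon from the other. The remaining sides, C1-C8 and C2-C3, each rise to a double bond, and two separate molecules result. One is ethene, `C=C`, with two methylene ends. The other is hydroxyketene, `O=[C:3]=[CH:2]O`, in which C3 bears two double bonds, one to oxygen and one to C2, and C2, now trigonal, bears the hydroxyl group and its hydrogen. Barriers from the minimum at the reactant end of the path, in electronic energy, in the gas phase, on geometries optimised at B3LYP-D3(BJ)/def2-SVP. -0.5 kcal/mol: by so much this step's barrier moves from B3LYP/def2-SVP, 47.2 kcal/mol, to B3LYP-D3(BJ)/def2-SVP, 46.7 kcal/mol. That move has a median of -0.5 kcal/mol in its class (67 steps computed alike) and runs from -1.0 kcal/mol to -0.1 kcal/mol in eight of ten: this step lies inside that span. In the median the class hardly moves, by -0.5 kcal/mol: what matters is the allowance; the barrier at B3LYP-D3(BJ)/def2-SVP of a next step computed alike is estimated by its barrier at B3LYP/def2-SVP with the class's median added, give or take 0.5 kcal/mol: of the steps counted, eight of ten or more bear that out. This step's own barriers, 47.2 kcal/mol at B3LYP/def2-SVP and 46.7 kcal/mol at B3LYP-D3(BJ)/def2-SVP, differ by 0.5 kcal/mol; the class's median added gives a sum of 46.7 kcal/mol, 0.0 kcal/mol away: within the allowance. The 67 steps counted include this step.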